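The bonds change in a ring of five atoms at the transition state, and the reaction as drawn labels them: `C=CC[N:3]=[N+:4]=[N-:1].N#Cc1cccc([C:2]#[CH:7])c1>>C=CC[n:3]1[n:4][n:1][c:2](-c2cccc(C#N)c2)[cH:7]1`. N3, N4 and N1 are the three nitrogens of the azide, and N3 carries the carbon chain with the terminal double bond. C2 and C7 are the two carbons of the triple bond; C2 carries the benzene ring with the cyano group, and C7 carries a hydrogen. N3-C7 forms and N1-C2 forms, so two new bonds join the partners and close the ring. The step drawn here, read from left to right, is a 1,3-dipolar cycloaddition of an azide to an alkyne.

A sceptic accepts no quoted barrier until its terms are stated. How high is the saddle point? Counted from where? Computed by which method? Each question needs its own answer, and the terms come before any figure: what follows is electronic energy at ωB97M-V/def2-TZVP on geometries from B3LYP-D3(BJ)/def2-SVP in the gas phase, with each barrier counted from the separated molecules, wherever nothing else is named. On those terms, the calculation finds a 19.3 kcal/mol barrier at ωB97M-V/def2-TZVP//B3LYP-D3(BJ)/def2-SVP in the gas phase, in electronic energy, above the separated molecules.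

That figure rests on a choice of starting point, and what has to be known next is what the other choice yields. The two partners can also be taken as they lie in contact, at the minimum that opens the path. The same saddle point then carries a 23.0 kcal/mol barrier at ωB97M-V/def2-TZVP//B3LYP-D3(BJ)/def2-SVP in the gas phase, in electronic energy, above the complex of the two partners.

How far apart do the two starting points lie at the level of the geometries themselves? Counted from the complex of the two partners the barrier in electronic energy at B3LYP-D3(BJ)/def2-SVP in the gas phase is 5.7 kcal/mol higher than counted from the separated molecules. One caution: in a basis of this size each partner borrows the other's basis functions once the two are close, which lowers the complex and the transition state by a few kcal/mol against the separated molecules (basis-set superposition).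

The next thing to test is the method. What happens when the structures stay untouched and only the energy is evaluated anew? With the saddle point and the minima on both sides kept as optimised at B3LYP-D3(BJ)/def2-SVP, the barrier in electronic energy above the separated molecules in the gas phase comes to 13.4 kcal/mol at B3LYP-D3(BJ)/def2-SVP, 12.8 kcal/mol at B3LYP-D3(BJ)/6-31G(d), 19.1 kcal/mol at M06-2X/6-311+G(d,p) and 19.3 kcal/mol at ωB97M-V/def2-TZVP.

Each of these values can be held against the level that produced the geometries. Take the smaller basis first. Set against B3LYP-D3(BJ)/def2-SVP, B3LYP-D3(BJ)/6-31G(d)//B3LYP-D3(BJ)/def2-SVP moves the barrier, counted from the separated molecules, by 0.6 kcal/mol: the two values count as about the same; both barriers are in electronic energy in the gas phase. One comparison of this kind remains. Set against B3LYP-D3(BJ)/def2-SVP, M06-2X/6-311+G(d,p)//B3LYP-D3(BJ)/def2-SVP raises the barrier, counted from the separated molecules, by 5.7 kcal/mol; both barriers are in electronic energy in the gas phase.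

One question is still open: where does the step lead, once the ring has closed and the product stands as drawn? The path ends with a -73.1 kcal/mol reaction energy at ωB97M-V/def2-TZVP//B3LYP-D3(BJ)/def2-SVP in the gas phase, in electronic energy, between the minima at the two ends of the path. The geometry's own level reports a -71.3 kcal/mol reaction energy at B3LYP-D3(BJ)/def2-SVP in the gas phase, in electronic energy, between the minima at the two ends of the path.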